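The groups on the reacting atoms can be read straight from the drawing: `CC(C)(C)/[CH:9]=[CH:3]/[CH2:7][N:5]=[N+:6]=[N-:8]>>CC(C)(C)[C@@H:9]([CH:3]=[CH2:7])[N:8]=[N+:6]=[N-:5]`.

On the left, C9 carries a tert-butyl group and one hydrogen, and a double bond joins it to C3, which carries one hydrogen. That double bond is drawn trans. Next to C3 stands C7, a methylene carbon with two hydrogens, and C7 holds the azide group through N5. The azide runs N5, N6, N8: N6 in the middle bears the formal positive charge, and N8 at the free end bears the formal negative charge.

On the right, C9 keeps its tert-butyl group and its hydrogen and now also holds the azide group, through N8. C3 and C7 have become a vinyl group, with C7 as its methylene end. N5 is now the free end of the azide and bears the formal negative charge, while N6 stays in the middle with the formal positive charge. C9 has four different groups in the product and is drawn with a defined configuration.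

The step drawn here, read from left to right, is a [3,3]-sigmatropic shift of an allylic azide (Winstein rearrangement).

Walk along the atoms that take part, from the free end of the azide to the carbon with the tert-butyl group: N8, N6, N5, C7, C3, C9. One bond forms, N8-C9, so the free end of the azide ties on to the carbon that bears the tert-butyl group. One bond breaks, N5-C7, so the methylene carbon lets go of the nitrogen that held it. Between these two carbons, C7-C3 rises to a double bond and C3-C9 drops to a single bond, and the carbon-carbon double bond changes sides around C3.

The azide is drawn with two double bonds on both sides of the arrow. Its two ends simply swap roles, and N6 stays bonded to both. Apart from hydrogen, the tert-butyl group on C9 is the one substituent on the three carbons involved; C3 and C7 carry hydrogens alone. Every carbon-hydrogen bond stays as it is, and nothing enters or leaves, so reactant and product are isomers.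

Energies are electronic, at B3LYP-D3(BJ)/def2-SVP in the gas phase, counted from the minimum at the reactant end of the path; how far a bond has come means the share made of its change in Wiberg bond order between the path's two ends.

The step has a barrier of 23.5 kcal/mol and a reaction energy of 0.0 kcal/mol.

At the saddle point N8-C9 measures 2.14 Å (bond order 0.34) and N5-C7 measures 2.13 Å (bond order 0.34).

On the mean the two forming and breaking bonds have come 50% of their way at the saddle point; the 47 steps of its class computed alike show a median of 53%, eight of ten between 50% and 54%: this step lies at the lower edge of that span, within a point of its end.

Cut in two at their median reaction energy, +3.7 kcal/mol, these steps part so: the less uphill half has its saddle points at a median of 50%, the other half at 54%: in this class the bonds have come less far at the saddle points of the less uphill steps; this step is of the less uphill half.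

Over 154 classes computed alike the classes' saddle points lie at a median of 26% in the most downhill third of the classes, by their median reaction energies (-108.0 kcal/mol to -35.0 kcal/mol), of 39% in the middle third and of 51% in the third at the uphill end (-10.0 kcal/mol to +38.3 kcal/mol); this step's class, at +3.7 kcal/mol, stands in the last third; for related steps textbooks know this direction, the more downhill the earlier the saddle point, as the Hammond postulate.

In 0 of every 100 steps of this step's class the bond that stands in N8-C9's place is further along at the saddle point than the one in N5-C7's, in 94 the other way round; in 6 the two are level or no call can be made; in this step N5-C7 is the further along.

Within 3 points of the median of this step's class: there lie eight of ten or more of its steps, and so much a next step of the class has to allow for; less far the less uphill that next step is.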